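Let us start with what is drawn. The furan `Br[c:3]1[cH:9][cH:6][cH:2]o1` is a ring of five atoms with bromine on C3, next to the ring oxygen; C2, on the other side of that oxygen, bears a hydrogen. The quinone `O=C1C=CC(=O)[C:8](F)=[CH:4]1` has fluorine on C8 and a hydrogen on C4, and each of these two carbons sits beside a carbonyl group. C3-C8 forms and C2-C4 forms, so both halogens end up on neighbouring carbons that carry no hydrogen. C3-C9, C6-C2 and C8-C4 each drop to a single bond, while C9-C6 rises to a double bond. The reacting atoms make a ring of six at the exo saddle point, and we arrive at `O=C1C=CC(=O)[C@@]2(F)[C@@H]1[C@@H]1C=C[C@@]2(Br)O1`.

What would one expect from this alone? The forecaster reasoned that furan should be a reluctant four-carbon partner, so that the addition would be neither fast nor strongly downhill. It thought the two carbonyl groups and the fluorine would pull density from the reacting double bond and help the match. The forecaster expected the two halogens on adjacent carbons to push the barrier up somewhat. It reasoned that fluorine would be comfortable on a saturated carbon, which should help the reaction energy.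

Now we need a convention: unless something else is named, an energy here is an electronic energy at ωB97M-V/def2-TZVP on geometries from B3LYP-D3(BJ)/def2-SVP in the gas phase, and a barrier is counted from the separated molecules. For this saddle point we write down a barrier in electronic energy above the separated molecules at ωB97M-V/def2-TZVP//B3LYP-D3(BJ)/def2-SVP in the gas phase that comes to 18.2 kcal/mol. The blind forecast of 17.5 kcal/mol for the barrier in electronic energy above the separated molecules at ωB97M-V/def2-TZVP//B3LYP-D3(BJ)/def2-SVP in the gas phase lies 0.7 kcal/mol under the calculated value and counts as a hit. On the product side the calculation gives a -11.3 kcal/mol reaction energy in electronic energy between the separate, relaxed molecules of the two sides at ωB97M-V/def2-TZVP//B3LYP-D3(BJ)/def2-SVP in the gas phase. As for that energy, the blind forecast of -8.0 kcal/mol for the reaction energy in electronic energy between the separate, relaxed molecules of the two sides at ωB97M-V/def2-TZVP//B3LYP-D3(BJ)/def2-SVP in the gas phase lies 3.3 kcal/mol over the calculated value.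

Next we walk through the kinds of energy. With vibrations included, going from electronic energy to electronic energy with zero-point energy at B3LYP-D3(BJ)/def2-SVP in the gas phase moves the barrier, counted from the separated molecules, by 0.7 kcal/mol, which counts as about the same. One step on, going from electronic energy to enthalpy at B3LYP-D3(BJ)/def2-SVP in the gas phase moves the barrier, counted from the separated molecules, by 0.3 kcal/mol, which counts as about the same. Then comes a barrier in free energy (harmonic, 1 atm) above the separated molecules at ωB97M-V/def2-TZVP//B3LYP-D3(BJ)/def2-SVP in the gas phase that comes to 32.7 kcal/mol. The treatment after Grimme lets each vibration's entropy lie between that of a harmonic oscillator and that of a free rotor, closer to the rotor the softer the vibration, while zero-point energy and enthalpy stay harmonic. With it we have a barrier in free energy (low modes after Grimme, 1 atm) above the separated molecules at ωB97M-V/def2-TZVP//B3LYP-D3(BJ)/def2-SVP in the gas phase that comes to 33.3 kcal/mol. Changing the standard state as well, we get a barrier in free energy (low modes after Grimme, 1 M) above the separated molecules at ωB97M-V/def2-TZVP//B3LYP-D3(BJ)/def2-SVP in the gas phase that comes to 31.4 kcal/mol.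

Finally, from where do we count? The two partners form a complex, and from there the same saddle point has a barrier in electronic energy above the complex of the two partners at ωB97M-V/def2-TZVP//B3LYP-D3(BJ)/def2-SVP in the gas phase that comes to 25.3 kcal/mol. In free energy we find a barrier in free energy (harmonic, 1 atm) above the complex of the two partners at ωB97M-V/def2-TZVP//B3LYP-D3(BJ)/def2-SVP in the gas phase that comes to 27.9 kcal/mol. On the geometry level itself, counted from the complex of the two partners the barrier in electronic energy at B3LYP-D3(BJ)/def2-SVP in the gas phase is 9.5 kcal/mol higher than counted from the separated molecules. One caution: in a basis of this size each partner borrows the other's basis functions once the two are close, which lowers the complex and the transition state by a few kcal/mol against the separated molecules (basis-set superposition).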